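How high is the barrier in this step, and how long are the new bonds at its transition state?

Let us begin with the drawn structures, `c1(nc2c(nc1)oc(=O)n2C(CC)CC)[C:9]#[CH:8].C1CCCC(C1)[N:6]=[N+:7]=[N-:3]>>[c:9]1([n:6]([n:7][n:3][cH:8]1)C1CCCCC1)-c1nc2c(nc1)oc(n2C(CC)CC)=O`. On the left, C8 and C9 are joined by a triple bond in the substrate: C9 carries the fused ring system and C8 carries the terminal hydrogen. In the cyclohexyl azide, N6 bears the cyclohexyl ring, N7 is the central nitrogen and N3 is the terminal one. On the right, C8-N3 and C9-N6 are new bonds, and C8, C9, N6, N7 and N3 make up a new ring.

This is a cycloaddition of an azide to a terminal alkyne that gives the 1,5-triazole.

Before we look at any result, let us hear a forecaster out. The forecaster was given the drawings, the bonds that change, the method and the questions, and no number. It reasoned that the azide would have to bend and the alkyne would have to distort strongly before much bonding was repaid. The forecaster expected the electron-poor fused ring to lower the barrier slightly. It thought that the cyclohexyl group next to that ring would add some cost. It argued that contact between the azide and the flat ring would be partly lost at the saddle point, and that this would raise the apparent barrier. The forecaster weighed these points to reach one guess for the barrier. It reasoned that C8-N3 would be the shorter bond because N3 could approach C8 freely and the ring should make C8 receptive. It expected C9-N6 to be the longer bond since both of its atoms carry substituents and C9 would keep its conjugation with the ring.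

Now to the calculation. The source of the geometries and energies is a neural network potential named OrbMol v2. The potential stands in for ωB97M-V with def2-TZVPD. Geometries and energies both carry a correction from a small network taught on similar steps at the potential's target DFT level. For what comes next, energies are gas-phase electronic energy, counted from the two partners' complex.

How high, then, is the climb? The computation gives a barrier of 22.7 kcal/mol. The blind forecast of 23.0 kcal/mol for the barrier proved 0.3 kcal/mol too high. The whole step carries a -71.4 kcal/mol reaction energy between the path's two minima. Just one starting conformer and arrangement of the partners was followed.

To the bonds now: the charges and the Wiberg bond orders come from GFN2-xTB. The saddle point shows a C8-N3 bond order of 0.29 in the transition structure and a C9-N6 bond order of 0.24. Inside the partners, the same structure has a C8-C9 bond order of 2.52, an N6-N7 bond order of 1.50 and an N7-N3 bond order of 2.06.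

Let us take the lengths you asked about, with the finished ring for comparison. The product has C8-N3 at 1.35 Å in the path's last minimum and C9-N6 measuring 1.36 Å at the end of the path. At the saddle point, the computed structure shows C8-N3 at 2.14 Å in the transition state. The forecast of 2.08 Å for C8-N3 lay 0.06 Å too short. The other new bond has C9-N6 of length 2.13 Å at the saddle point. The guess of 2.27 Å for C9-N6 was 0.14 Å too long.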